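The forecaster could see the structures, the bonds that change, the level and the medium. It could see no energy, length, bond order or charge from the calculation. The reaction as drawn is `C[C:5](=O)[NH2:4].C[C:8](O)=[C:6](C)C>>C[C:5](=O)[C@@:8](C)(O)[C:6](C)(C)[NH2:4]`. Partner A is `C[C:5]([NH2:4])=O`, which bears N4 and C5, and partner B is `C[C:6](C)=[C:8](C)O`, which bears C6 and C8. In partner A, C5 carries a methyl group, the carbonyl oxygen and N4. In partner B, C8 carries a methyl group and a hydroxyl group, and C6 carries two methyl groups. The C8-C5 bond forms, the C6-N4 bond forms, the C5-N4 bond breaks, and C8-C6 drops to a single bond. The reacting atoms C5, N4, C6 and C8 form a ring of four atoms at the transition state.

How high should the barrier be? The forecaster reasoned that a four-centre transfer across a carbon-carbon double bond would be electronically disfavoured, since orbital overlap in so small a ring would be poor. It mistakenly expected the hydroxyl group on C8 to make C8 the nucleophilic end, which in this enol is C6, and on that premise it expected the two methyl groups on C6 to ease any positive character there. It thought the carbonyl group would strengthen the C5-N4 bond, and that this cost would be paid largely before the new bonds were well formed. The forecaster judged that building two adjacent fully substituted carbons would push the saddle point up further. It concluded that the costs would outweigh the help.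

Where should the transition state lie, and how long should the forming bonds be? The forecaster reasoned that the trade of bonds would leave the reaction roughly thermoneutral. The transition state should then be central, near the midpoint of the path. It expected both forming bonds to be stretched at that point, with C6-N4 somewhat shorter than C8-C5. It assumed that the shorter equilibrium length of a carbon-nitrogen bond and a charge attraction to C6 would cause that difference.

How high is the barrier in the calculation? What follows is electronic energy at B3LYP-D3(BJ)/def2-SVP in the gas phase wherever nothing else is named, with each barrier counted from the separated molecules. The climb comes out as a 56.8 kcal/mol barrier in electronic energy above the separated molecules at M06-2X/def2-TZVP//B3LYP-D3(BJ)/def2-SVP in the gas phase. Beside it stands a 55.1 kcal/mol barrier in electronic energy above the separated molecules at ωB97M-V/def2-TZVP//B3LYP-D3(BJ)/def2-SVP in the gas phase. Then there is a 51.5 kcal/mol barrier in electronic energy above the separated molecules at B3LYP-D3(BJ)/def2-SVP in the gas phase. The blind forecast of 58.0 kcal/mol for the barrier in electronic energy above the separated molecules at B3LYP-D3(BJ)/def2-SVP in the gas phase lies 6.5 kcal/mol over the calculated value.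

What does it cost to bend the two molecules into the shape of the saddle point? The electronic distortion energy of partner B at B3LYP-D3(BJ)/def2-SVP in the gas phase, 21.3 kcal/mol, is smaller than that of partner A, 35.6 kcal/mol. For the contact between them the calculation has an electronic interaction energy of -5.5 kcal/mol between the two distorted partners at the transition state at B3LYP-D3(BJ)/def2-SVP in the gas phase.

How long are the forming bonds in that structure? The optimised saddle point has C8-C5 measuring 1.86 Å at the transition state. The forecast of 2.15 Å for C8-C5 is 0.29 Å longer than the calculated value. At the nitrogen end, the calculation places C6-N4 measuring 2.09 Å. The forecast of 2.05 Å for C6-N4 is 0.04 Å shorter than the calculated value and counts as a hit. The guess that C6-N4 would be shorter than C8-C5, however, does not hold. For the bond that breaks, the path starts with C5-N4 measuring 1.37 Å at the reactant end of the path and passes through C5-N4 measuring 1.56 Å at the transition state.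

Which frontier orbitals face each other across the smaller gap? The gap from the HOMO of partner A to the LUMO of partner B at B3LYP-D3(BJ)/def2-SVP, 7.9 eV, is larger than the gap from the HOMO of partner B to the LUMO of partner A at B3LYP-D3(BJ)/def2-SVP, 6.3 eV. The charges are IAO charges and the bond orders are of Wiberg's kind, in the IAO basis. In the saddle point, partner B has given up 0.26 e of charge at the transition state.

How far has each bond come, and where on the path does the saddle point stand? The structure shows a C8-C5 bond order of 0.54 at the transition state, a C6-N4 bond order of 0.32 and a C5-N4 bond order of 0.82. C8-C5 stands at 59% of its change in bond order. C6-N4 stands at 32% of its change in bond order. C5-N4 stands at 33% of its change in bond order. C8-C5 is further along than C6-N4 at the transition state. The three forming and breaking bonds have made 41% of their change in bond order on average at the transition state. The blind forecast that the transition state would be central holds: the transition state is central.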